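`CC(=O)OC[N+:6](=[CH2:1])[CH-:3]/[C:10](C)=[C:4](/C)[CH3:9]`

The bonds at stake are H9-C1, which forms, and H9-C9, which breaks, in `CC(=O)OC[N+:6](=[CH2:1])[CH-:3]/[C:10](C)=[C:4](/C)[CH3:9]>>CC(=O)OC[N:6]([CH3:1])/[CH:3]=[C:10](/C)[C:4](C)=[CH2:9]`. As drawn, from left to right, this step is a [1,6] shift of hydrogen from a methyl group, cis to the dipole on the far carbon of the vinyl group, to the methylene end of a vinyl azomethine ylide, giving an N-methyl-1-aminodiene. The drawing shows what else has to happen. C9 is a methyl carbon on C4, C1 is the methylene carbon on the positively charged nitrogen N6, and C3, which carries the formal negative charge, links N6 to the alkene carbon C10. H9 travels from one end of the chain C1, N6, C3, C10, C4, C9 to the other, and the bonds in between are redrawn: N6-C1 drops to a single bond, C10-C3 rises to a double bond, C4-C10 drops to a single bond, and C9-C4 rises to a double bond. The drawn product carries no formal charges.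

How high is the saddle point between these two structures? Above which starting point is that height counted, and does the number stay put when the method or the medium changes? Energies are given in electronic energy at ωB97M-V/def2-TZVP//B3LYP-D3(BJ)/def2-SVP in the gas phase and a barrier is counted from the reactant at its lowest located minimum, unless something else is named. For this step the calculation finds a 5.1 kcal/mol barrier above the reactant at its lowest located minimum, in electronic energy at ωB97M-V/def2-TZVP//B3LYP-D3(BJ)/def2-SVP in the gas phase.

That is one way of quoting the saddle point. The count can also start from the minimum at the reactant end of the path, and from there the computed figure is a 5.1 kcal/mol barrier above the minimum at the reactant end of the path, in electronic energy at ωB97M-V/def2-TZVP//B3LYP-D3(BJ)/def2-SVP in the gas phase. Only one molecule reacts here, so both starting points belong to that molecule.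

The structures can stay as they are while the method for the energy changes. With the saddle point and the minima on both sides kept as optimised at B3LYP-D3(BJ)/def2-SVP, the barrier in electronic energy above the reactant at its lowest located minimum in the gas phase comes to 2.0 kcal/mol at B3LYP-D3(BJ)/def2-SVP, 0.8 kcal/mol at PBE0-D3(BJ)/def2-SVP, 2.5 kcal/mol at PBE0-D3(BJ)/def2-TZVP, 2.5 kcal/mol at ωB97X-D/def2-SVP and 5.1 kcal/mol at ωB97M-V/def2-TZVP. For the first alternative, from B3LYP-D3(BJ)/def2-SVP to PBE0-D3(BJ)/def2-SVP//B3LYP-D3(BJ)/def2-SVP the barrier, counted from the reactant at its lowest located minimum, falls by 1.2 kcal/mol; both barriers are in electronic energy in the gas phase. Next in the comparison, from B3LYP-D3(BJ)/def2-SVP to PBE0-D3(BJ)/def2-TZVP//B3LYP-D3(BJ)/def2-SVP the barrier, counted from the reactant at its lowest located minimum, moves by 0.5 kcal/mol: the two values count as about the same; both barriers are in electronic energy in the gas phase. The same reference serves for the remaining shift, where from B3LYP-D3(BJ)/def2-SVP to ωB97X-D/def2-SVP//B3LYP-D3(BJ)/def2-SVP the barrier, counted from the reactant at its lowest located minimum, moves by 0.5 kcal/mol: the two values count as about the same; both barriers are in electronic energy in the gas phase.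

What does a continuum medium do to the count? In the first pair of solvent calculations, going from the gas phase to a conductor-like polarizable continuum model of acetonitrile at B3LYP-D3(BJ)/def2-SVP, in electronic energy, moves the barrier, counted from the reactant at its lowest located minimum, by 0.2 kcal/mol: the two values count as about the same. Beside it stands the second model of that medium: going from the gas phase to the SMD (solvation model based on density) continuum model of acetonitrile at B3LYP-D3(BJ)/def2-SVP, in electronic energy, moves the barrier, counted from the reactant at its lowest located minimum, by 0.3 kcal/mol: the two values count as about the same. The other medium also comes with two models. In one, going from the gas phase to a conductor-like polarizable continuum model of toluene at B3LYP-D3(BJ)/def2-SVP, in electronic energy, moves the barrier, counted from the reactant at its lowest located minimum, by 0.1 kcal/mol: the two values count as about the same. In the other, going from the gas phase to the SMD (solvation model based on density) continuum model of toluene at B3LYP-D3(BJ)/def2-SVP, in electronic energy, moves the barrier, counted from the reactant at its lowest located minimum, by 0.1 kcal/mol: the two values count as about the same.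

What remains is where the step leads: to `C=C(C)/C(C)=C\N(C)COC(C)=O`. The step has a reaction energy that comes to -31.8 kcal/mol between the minima at the two ends of the path, in electronic energy at ωB97M-V/def2-TZVP//B3LYP-D3(BJ)/def2-SVP in the gas phase. It also shows a reaction energy that comes to -27.3 kcal/mol between the minima at the two ends of the path, in electronic energy at B3LYP-D3(BJ)/def2-SVP in the gas phase.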